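Question: what does the step `C1CC1[C:1]1=[CH:4][C@@H:6]2CC[C@H:5]1[C:3]2=[O:8]>>[O+:8]#[C-:3].C1CC1[C:1]1=[CH:5]CC[CH:6]=[CH:4]1` do to its bonds, and where does it stand in its class? A cyclopropyl group sits on C1, next to the bridgehead C5, and the carbonyl carbon C3 bears O8 and is bonded to the bridgeheads C5 and C6. The step drawn here, read from left to right, is a cheletropic loss of carbon monoxide from a cyclic ketone to a diene. The reactant `[O:8]=[C:3]1[C@@H:5]2CC[C@H:6]1[CH:4]=[C:1]2C1CC1` is a bicyclic ketone whose carbonyl group forms a one-carbon bridge. C1 is double-bonded to C4, which carries one hydrogen and is bonded to C6. C5 and C6 each carry one hydrogen, and two methylene groups link them. On the product side stand carbon monoxide `[C-:3]#[O+:8]`, made up of C3 and O8, and the diene `[CH:6]1=[CH:4][C:1](C2CC2)=[CH:5]CC1`, a cyclohexadiene with the cyclopropyl group on C1. C6-C3 and C5-C3 break. The product side shows no bond between atoms that are unbonded in the reactant. C1-C5 rises to a double bond and C6-C4 rises to a double bond, while C4-C1 drops to a single bond. C3-O8, drawn double in the ketone, is drawn triple in carbon monoxide, where O8 carries a formal positive charge and C3 a formal negative one. One set of geometries, optimised at B3LYP-D3(BJ)/def2-SVP, serves both levels; all energies are electronic energies in the gas phase; reaction energies are differences between the separate, relaxed molecules of the two sides. This step's reaction energy reads 5.5 kcal/mol at M06-2X/def2-TZVP and 8.1 kcal/mol at ωB97M-V/def2-TZVP, a shift of +2.6 kcal/mol. Over 454 counted steps of this class, the same change of level shifts the reaction energy by +1.8 kcal/mol in the median, by +1.0 kcal/mol to +2.6 kcal/mol in eight of ten; this step, one of those counted, lies at the upper end of that span. With a further step of this class in hand, add 1.8 kcal/mol to the value at M06-2X/def2-TZVP, and the result estimates that step's reaction energy at ωB97M-V/def2-TZVP, give or take 0.8 kcal/mol, as far as that span reaches from the median; the margin is on the shift between the two levels alone, not on how accurate either level is. Applied to this step, the rule turns 5.5 kcal/mol into 7.3 kcal/mol (plus 1.8 kcal/mol); the value computed at ωB97M-V/def2-TZVP is 8.1 kcal/mol, 0.8 kcal/mol away, inside the margin.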